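`COC[C@@:5]1([Se@@:3](C)=[O:4])CCCC[CH2:7]1`

The bonds to be made and broken, H7-O4, H7-C7 and C5-Se3, are read from the drawing: `COC[C@@:5]1([Se@@:3](C)=[O:4])CCCC[CH2:7]1>>COC[C:5]1=[CH:7]CCCC1.C[Se:3][OH:4]`. The step drawn here, read from left to right, is a selenoxide syn elimination.

The reactant is a selenoxide built on a six-membered carbon ring. C5, one ring carbon, bears a methoxymethyl group and Se3 besides its two ring bonds. Se3 carries a methyl group and O4, drawn with a double bond to selenium, and it is a stereocentre as drawn. C7 is a ring neighbour of C5 and a methylene carbon, and H7 is one of its two hydrogens. On the product side stand two molecules. One is a cyclohexene bearing the methoxymethyl group on C5, with one hydrogen on C7. The other is a small selenium compound: a methyl group on Se3 and a hydroxyl group made of O4 and the former H7, with a single bond between selenium and oxygen. H7 passes from C7 to O4, where H7-O4 is the new bond and H7-C7 is lost. C5-Se3 breaks, which separates the selenium compound from the ring. C7-C5 rises to a double bond. Neither product carries a stereocentre as drawn.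

Electronic energies in the gas phase are used throughout; by reaction energy is meant the difference between the separate, relaxed molecules of the two sides; both levels are run on one set of geometries, from B3LYP-D3(BJ)/def2-SVP. At B3LYP/def2-SVP this step's reaction energy is -7.3 kcal/mol; at B3LYP-D3(BJ)/def2-SVP it is 2.7 kcal/mol: the reaction energy shifts by +10.0 kcal/mol; so the reaction energy changes sign with the level. Over 99 counted steps of this class, the same change of level shifts the reaction energy by +8.2 kcal/mol in the median, by +6.4 kcal/mol to +11.7 kcal/mol in eight of ten; this step is among those counted and lies inside that span. On a further step of the class, its reaction energy at B3LYP/def2-SVP plus 8.2 kcal/mol stands for the one at B3LYP-D3(BJ)/def2-SVP, give or take 3.5 kcal/mol (how far that span reaches from its median); the margin is on the shift between the two levels alone, not on how accurate either level is. Worked on this step, -7.3 kcal/mol plus 8.2 kcal/mol makes 0.9 kcal/mol; at B3LYP-D3(BJ)/def2-SVP the calculation gives 2.7 kcal/mol; the difference, 1.8 kcal/mol, is inside the margin.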